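The bonds that have to be made and changed carry their atom labels in `CC[N+:1](=[CH2:5])[O-:7].C[N:3]=[CH2:9]>>CC[N:1]1[CH2:5][N:3](C)[CH2:9][O:7]1`. The step drawn here, read from left to right, is a 1,3-dipolar cycloaddition of a nitrone to an imine. The nitrone `CC[N+:1](=[CH2:5])[O-:7]` is the three-atom partner: a chain of C5, N1 and O7 in which N1 carries a formal positive charge, O7 carries a formal negative charge, and C5 is joined to N1 by a double bond. N1 also bears the ethyl group, and C5 is a methylene end with two hydrogens and no other substituent. The imine `C[N:3]=[CH2:9]` is the two-atom partner: N3 and C9 share a double bond, N3 bears a methyl group, and C9 is a second methylene end. This molecule carries no formal charges. The open ends of the nitrone are C5 and O7; those of the imine are N3 and C9. The nitrone carbon C5 pairs with the imine nitrogen, and C5-N3 forms. The nitrone oxygen O7 pairs with the imine carbon, and O7-C9 forms. C5-N1 drops to a single bond, and N3-C9 drops to a single bond. N1-O7 is drawn as a single bond on both sides of the arrow. Every pair of atoms bonded in the reactants stays bonded, no hydrogen moves, and no atom leaves. At the saddle point the reacting atoms form a ring of five atoms, and the transition state is endo. The product `CC[N:1]1[CH2:5][N:3](C)[CH2:9][O:7]1` holds a new five-membered ring of N1, C5, N3, C9 and O7, with single bonds all round and no formal charge on N1 or O7; the ethyl group stays on N1 and the methyl group on N3. The geometries come from B3LYP-D3(BJ)/def2-SVP; the barriers, electronic energies in the gas phase, count from the separated molecules. This step's barrier reads 11.9 kcal/mol at B3LYP/def2-SVP and 5.7 kcal/mol at B3LYP-D3(BJ)/def2-SVP, a move by -6.2 kcal/mol. The class's own record, 47 steps computed alike: a median move of -8.0 kcal/mol, eight of ten from -8.9 kcal/mol to -6.7 kcal/mol: this step lies over the upper end of that span. Add the class's median to a barrier at B3LYP/def2-SVP: in eight of ten or more of these steps the sum lay within 1.3 kcal/mol of the barrier at B3LYP-D3(BJ)/def2-SVP; on a next step of the class allow for as much. This step's own sum, 3.9 kcal/mol, misses its barrier at B3LYP-D3(BJ)/def2-SVP by 1.8 kcal/mol: more than the allowance; taken as it is, the barrier at B3LYP/def2-SVP misses that at B3LYP-D3(BJ)/def2-SVP by 6.2 kcal/mol; this step is one of the 47 steps counted.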